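Student: Where along the path does the carboxyl group in `C/N=N/C(C)(C)C(=O)O` let go of carbon and take hold of nitrogen, and how high is the climb?

Tutor: Start with what the drawing shows. In `C/[N:6]=[N:7]/[C:4](C)(C)[C:9](=O)O` the carbon C4 carries four partners: two methyl groups, the carboxyl carbon C9 and the azo nitrogen N7. N7 is doubly bonded to N6, and N6 bears a methyl group. In the product `C/[N:6]=[N+:7](\[C:9](=O)O)[C-:4](C)C` the carboxyl group sits on N7, which now has a formal positive charge, and C4 keeps its two methyl groups and has a formal negative charge. The bond C9-N7 forms and the bond C4-C9 breaks. C4, N7 and C9 make up a three-membered ring at the transition state, while N6 stands outside it.

Before any number, here is what a forecaster who saw only the structures made of it. The forecaster reasoned that the carbanion at C4 has only two methyl groups beside it, so the product should lie high above the reactant. From that it expected a late transition state. The forecaster pictured the lone pair on N7 reaching for the carbonyl carbon C9, so that C9-N7 would change before C4-C9. It thought that negative charge would be pushed onto C4 only at the end. The forecaster expected both events to be coupled through a single bridged transition state, so the path should run in one stage. For the barrier it guessed a very high value, and it reasoned that the cost of reaching the charged product would make up the bulk of it.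

Now walk the path. Two conventions come first. For the energies, energies are given in electronic energy at B3LYP-D3(BJ)/def2-SVP in the gas phase, unless something else is named, and a barrier is counted from the minimum at the reactant end of the path. For the bonds, by bond order is meant the Wiberg bond order in the IAO basis.

Look at the triangle of C4, N7 and C9 at a point on the reactant side and ask how long its two changing sides are: at 24% of the stretch of the path in which the bonds change the electronic energy at B3LYP-D3(BJ)/def2-SVP in the gas phase is 30.6 kcal/mol above the minimum at the reactant end of the path, with C9-N7 at 1.92 Å (bond order 0.17), C4-C9 at 1.63 Å (0.80).

Next, where is the top? In the calculation the transition state lies at 59% of the stretch of the path in which the bonds change. On the position of that saddle point, the blind forecast that the transition state would be late holds: judged by how far the bond changes have come, the transition state is late.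

How do the two bonds compare there? At the transition state, C4-C9 is less advanced than C9-N7. The midpoints of the two changes can be located as well: C9-N7 reaches half of its change at 42% of the stretch of the path in which the bonds change, and C4-C9 reaches half of its change at 56% of that stretch. As for the sequence, the blind forecast that C9-N7 would change before C4-C9 along the path has the numbers leaning in its favour: they put C9-N7 ahead, though not by enough on every measure for a firm call.

Now go to the product end of the stretch and look at the same two sides of the triangle again: at 99% of the stretch of the path in which the bonds change the electronic energy at B3LYP-D3(BJ)/def2-SVP in the gas phase is 40.9 kcal/mol above the minimum at the reactant end of the path, with C9-N7 at 1.46 Å (bond order 0.88), C4-C9 at 2.23 Å (0.11).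

What about the form of the profile as a whole? The blind forecast that the path would run in one stage holds: the path runs in one stage.

That leaves the height you asked about. The optimised path has a barrier in electronic energy above the minimum at the reactant end of the path at B3LYP-D3(BJ)/def2-SVP in the gas phase that comes to 48.2 kcal/mol. A single-point energy on the same geometries gives a barrier in electronic energy above the minimum at the reactant end of the path at ωB97M-V/def2-TZVP//B3LYP-D3(BJ)/def2-SVP in the gas phase that comes to 56.0 kcal/mol. Concerning the height of the climb, the blind forecast of 54.0 kcal/mol for the barrier in electronic energy above the minimum at the reactant end of the path at B3LYP-D3(BJ)/def2-SVP in the gas phase lies 5.8 kcal/mol over the calculated value.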